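What number is "the barrier" of the step `C[C:2](=[O:10])[C:9](c1ccccn1)=[C:3]=[O:7].C[C:5]#[CH:4]>>C[c:2]1[o:10][c:5](C)[cH:4][c:3](=[O:7])[c:9]1-c1ccccn1`, and what does that number depend on?

Two bonds form, O10-C5 and C3-C4, and no bond is drawn as breaking. O10 is the carbonyl oxygen on C2. C3 is the ketene carbon, bonded to C9 and O7. C5 carries the methyl group of the alkyne, and C4 carries its hydrogen. The alkyne carbons thus bridge O10 and C3, so a ring closes through the chain O10, C2, C9, C3. In the drawn product C2-C9 gains double-bond character, while O10-C2 and C9-C3 each drop to a single bond and C4-C5 drops from a triple to a double bond. The product `Cc1cc(=O)c(-c2ccccn2)c(C)o1` holds a six-membered ring, and the pyridine ring stands on it as a substituent. As drawn, from left to right, this step is a [4+2] cycloaddition of an alpha-oxoketene with an alkyne to a 4H-pyran-4-one.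

How high is the saddle point of this step? From which starting point is the climb counted? How does the number respond to the level of theory on the same geometries? And what does a surrounding medium do to it?

An energy needs its convention before it can be quoted. Barriers are counted from the separated molecules; unless something else is named they are given in electronic energy, in the gas phase, at ωB97M-V/def2-TZVP//B3LYP-D3(BJ)/def2-SVP. For the saddle point of this step, the calculation gives a 23.3 kcal/mol barrier in electronic energy above the separated molecules at ωB97M-V/def2-TZVP//B3LYP-D3(BJ)/def2-SVP in the gas phase.

The two partners also form a complex, and this minimum is a second starting point. The same saddle point then carries a 24.9 kcal/mol barrier in electronic energy above the complex of the two partners at ωB97M-V/def2-TZVP//B3LYP-D3(BJ)/def2-SVP in the gas phase. How far apart do the two zeros lie? Counted from the complex of the two partners the barrier in electronic energy at B3LYP-D3(BJ)/def2-SVP in the gas phase is 2.4 kcal/mol higher than counted from the separated molecules. One caution: in a basis of this size each partner borrows the other's basis functions once the two are close, which lowers the complex and the transition state by a few kcal/mol against the separated molecules (basis-set superposition).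

The next thing to vary is the level of theory, with every structure left in place. With the saddle point and the minima on both sides kept as optimised at B3LYP-D3(BJ)/def2-SVP, the barrier in electronic energy above the separated molecules in the gas phase comes to 17.3 kcal/mol at B3LYP-D3(BJ)/def2-SVP, 20.4 kcal/mol at B3LYP-D3(BJ)/def2-TZVP, 22.4 kcal/mol at M06-2X/6-311+G(d,p) and 23.3 kcal/mol at ωB97M-V/def2-TZVP. Each of these entries can also be read as a shift from the level of the geometry. A change of basis set alone comes first: in electronic energy in the gas phase, the change from B3LYP-D3(BJ)/def2-SVP to B3LYP-D3(BJ)/def2-TZVP//B3LYP-D3(BJ)/def2-SVP raises the barrier, counted from the separated molecules, by 3.1 kcal/mol. With another functional and another basis set, in electronic energy in the gas phase, the change from B3LYP-D3(BJ)/def2-SVP to M06-2X/6-311+G(d,p)//B3LYP-D3(BJ)/def2-SVP raises the barrier, counted from the separated molecules, by 5.1 kcal/mol.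

The medium comes last, and three continuum calculations address it. For the first of them, going from the gas phase to a conductor-like polarizable continuum model of acetonitrile at B3LYP-D3(BJ)/def2-SVP, in electronic energy, raises the barrier, counted from the separated molecules, by 1.3 kcal/mol. A second solvent enters through two models. With the first model, going from the gas phase to a conductor-like polarizable continuum model of toluene at B3LYP-D3(BJ)/def2-SVP, in electronic energy, moves the barrier, counted from the separated molecules, by 0.7 kcal/mol, which counts as about the same. With the second model, going from the gas phase to the SMD (solvation model based on density) continuum model of toluene at B3LYP-D3(BJ)/def2-SVP, in electronic energy, moves the barrier, counted from the separated molecules, by 0.6 kcal/mol, which counts as about the same.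

Where does the step lead, once both new bonds stand in the ring? The computed step has a reaction energy of -54.9 kcal/mol in electronic energy between the minima at the two ends of the path at ωB97M-V/def2-TZVP//B3LYP-D3(BJ)/def2-SVP in the gas phase. The computed path has a reaction energy of -59.7 kcal/mol in electronic energy between the minima at the two ends of the path at B3LYP-D3(BJ)/def2-SVP in the gas phase.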